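`[H]/[N:3]=[NH+:7]/[CH-:1]C.C1[CH2:5][CH2:8]1`

One group is changed and nothing else: N3 bears a hydrogen in `[H]/N=[NH+]/[CH-]C` and a hydroxy group in `C[CH-]/[NH+]=N/O`. The other reactant, `C1CC1`, is a three-membered carbon ring in both members. Written out with labels, the hydrogen member is `[H]/[N:3]=[NH+:7]/[CH-:1]C.C1[CH2:5][CH2:8]1>>C[CH:1]1[NH:7][NH:3][CH2:5]C[CH2:8]1` and the hydroxy member is `C[CH-:1]/[NH+:7]=[N:3]/O.C1[CH2:5][CH2:8]1>>C[CH:1]1[NH:7][N:3](O)[CH2:5]C[CH2:8]1`.

Where does the varied group sit relative to the reacting atoms? It sits directly on one of them. N3 takes up the new bond C5-N3. At the other end of the three-atom unit, C1 takes up the new bond C1-C8. The ring bond C5-C8 breaks, and the product is a six-membered ring holding both nitrogens. The reacting atoms at the transition state make a ring of five atoms.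

What has to be known? How high is each barrier? What charge does N3 carry at each transition state? What do the other reacting atoms carry? Where does each step come out in energy?

An energy needs its convention stated beforehand: energies are given in electronic energy at B3LYP-D3/TZVP in the gas phase, unless something else is named, and a barrier is counted from the separate reactants, each as the data set optimised it on its own. The energies are the RGD1 data set's own, at B3LYP-D3/TZVP; the set assigned each saddle point to its reaction with a trained classifier and reports no path followed from any of them at a DFT level; bond orders and charges are ours, at B3LYP-D3(BJ)/def2-SVP on the data set's geometries.

Now the barriers: going from the hydrogen member to the hydroxy member lowers the barrier in electronic energy at B3LYP-D3/TZVP in the gas phase (above the separate reactants, each as the data set optimised it on its own) by 6.8 kcal/mol, from 56.4 kcal/mol to 49.6 kcal/mol.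

Next the two transition states, set side by side. A word on terms is needed here: by bond order is meant the Wiberg bond order in the IAO basis, by charge the IAO charge, at B3LYP-D3(BJ)/def2-SVP on the data set's geometries. The changed group stands on N3. The atom to ask about is N3. On its charge, the charge on N3 at the transition state of the hydroxy member, -0.16 e, is more positive than that at the transition state of the hydrogen member, -0.47 e.

What of the three carbon atoms, and of how evenly the three forming and breaking bonds have changed? On these points the two members are about the same in the mean share of their change in bond order that the three forming and breaking bonds have made, the charge on C1, the charge on C8, the charge on C5 and the synchronicity, all at the transition state. As to where the saddle point lies between the two sides, the transition state is central in both members.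

The remaining question concerns the product side, where N3 holds its group next to the newly made C5-N3 bond. For the two products, `CC1CCCNN1` and `CC1CCCN(O)N1`, the reaction energy in electronic energy at B3LYP-D3/TZVP in the gas phase (between the molecules of the two sides, each as the data set optimised it on its own) for the hydrogen member, -51.1 kcal/mol, is higher than that for the hydroxy member, -58.7 kcal/mol.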